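`C=C/[C:5](c1cccc([N+](=O)[O-])c1)=[CH:1]\[CH:6]=[CH:4]/[CH3:2]`

A: The forecaster thought of the chain C2-C4-C6-C1-C5 the moment it saw the two structures. The step as drawn is `C=C/[C:5](c1cccc([N+](=O)[O-])c1)=[CH:1]\[CH:6]=[CH:4]/[CH3:2]>>C=C[C@@H:5](c1cccc([N+](=O)[O-])c1)/[CH:1]=[CH:6]\[CH:4]=[CH2:2]`.

B: What do we call it?

A: As drawn, from left to right, this step is a [1,5]-sigmatropic hydrogen shift.

B: Which bonds change?

A: H2-C2 breaks and H2-C5 forms. C2-C4 and C6-C1 each rise to a double bond, and C4-C6 and C1-C5 each drop to a single bond. C5 also carries a vinyl group and the nitrophenyl ring.

B: What did the forecaster make of those two groups?

A: It reasoned that they would lose their conjugation with the chain once C5 became a saturated centre. It expected that trade to cost energy. It thought the cost would raise the barrier and push the transition state toward the product side.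

B: Did anything pull the other way?

A: The forecaster reasoned that the vinyl group and the ring would offset part of that cost by supporting partial radical character at C5. It inferred one figure for the barrier from those opposing effects.

B: And the migrating hydrogen?

A: The forecaster pictured H2 bridging C2 and C5. It expected a late transition state, with H2 closer to C5 than to C2.

B: Then let us have the energies.

A: What follows is electronic energy at PBE0-D3(BJ)/def2-TZVP on geometries from B3LYP-D3(BJ)/def2-SVP in the gas phase wherever nothing else is named, with each barrier counted from the reactant at its lowest located minimum. Across the whole step the calculation has a 10.3 kcal/mol reaction energy in electronic energy between the separate, relaxed molecules of the two sides at PBE0-D3(BJ)/def2-TZVP//B3LYP-D3(BJ)/def2-SVP in the gas phase.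

B: And the climb?

A: For the climb, the computed path has a barrier in electronic energy above the reactant at its lowest located minimum at PBE0-D3(BJ)/def2-TZVP//B3LYP-D3(BJ)/def2-SVP in the gas phase that comes to 39.6 kcal/mol. The blind forecast of 34.0 kcal/mol for the barrier in electronic energy above the reactant at its lowest located minimum at PBE0-D3(BJ)/def2-TZVP//B3LYP-D3(BJ)/def2-SVP in the gas phase came out 5.6 kcal/mol too low.

B: What does the saddle point look like?

A: It has a single imaginary frequency of 1546i cm-1. Of the stretching of the two forming and breaking bonds in the imaginary mode, H2-C5 makes up 53%. The path starts from an H2-C2 distance of 1.10 Å at the reactant end of the path and ends at an H2-C5 distance of 1.10 Å at the product end of the path. The optimised transition state has an H2-C5 distance of 1.45 Å at the transition state. The forecast of 1.38 Å for H2-C5 came out 0.07 Å too short, which counts as a hit.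

B: And the bond that H2 leaves?

A: That partner stands at an H2-C2 distance of 1.44 Å. The forecast of 1.45 Å for H2-C2 came out 0.01 Å too long, which counts as a hit. H2-C5 at the transition state, 1.45 Å, and H2-C2, 1.44 Å, are about the same.

B: Now the bonding along the chain.

A: By bond order is meant the Wiberg bond order in the IAO basis, by charge the IAO charge, at B3LYP-D3(BJ)/def2-SVP. The transition state has C2-C4 with a bond order of 1.44 at the transition state and C6-C1 with a bond order of 1.55. Beside these stand C4-C6 with a bond order of 1.37 and C1-C5 with a bond order of 1.23.

B: What about the charges on the hydrogen and on its destination?

A: The calculation sets H2 with a charge of 0.14 e at the reactant end of the path beside H2 with a charge of 0.14 e at the transition state. For the receiving carbon it pairs C5 with a charge of -0.01 e at the reactant end of the path with C5 with a charge of -0.08 e at the transition state.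

B: How does the hydrogen transfer itself run?

A: Along the path the bonds change in one stage, and along the path H2-C2 and H2-C5 change together. The two bonds to H2 show H2-C5 with a bond order of 0.44 at the transition state and H2-C2 with a bond order of 0.45, and the calculation adds a synchronicity of 0.95 at the transition state.

B: What fraction of the change has been made at that point?

A: H2-C5 has covered 48% of the way to its product bond order at the transition state. H2-C2 has covered 53% of the way to its product bond order. The two forming and breaking bonds have made 51% of their change in bond order on average. The blind forecast that the transition state would be late does not hold: this is a central transition state.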